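Which bonds have to be made and broken, by atom label, in `CC(=O)[C:1]#[N+:2][O-:4].C[C:7]#[C:8]C=O>>CC(=O)[c:1]1[n:2][o:4][c:7](C)[c:8]1C=O`? As drawn, from left to right, this step is a 1,3-dipolar cycloaddition of a nitrile oxide to an alkyne.

Two bonds have to be made, C1-C8 and O4-C7, and no pair of atoms joined on the left stands apart on the right.

What are the two molecules on the left? The nitrile oxide `CC(=O)[C:1]#[N+:2][O-:4]` has the chain C1, N2, O4. C1 is triply bonded to N2, N2 bears the formal positive charge, and O4, singly bonded to N2, bears the formal negative charge. The alkyne `C[C:7]#[C:8]C=O` has its triple bond between C7 and C8.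

What sits at the reacting atoms? C1 carries an acetyl group, C7 a methyl group and C8 a formyl group, while N2 and O4 carry no substituent. The new bond C1-C8 joins the two carbons that bear a carbonyl group, and the new bond O4-C7 joins the oxygen to the carbon with the methyl group.

What stands on the right? The product `CC(=O)[c:1]1[n:2][o:4][c:7](C)[c:8]1C=O` is one molecule with a five-membered ring, in the sequence C1, N2, O4, C7, C8, and it carries no formal charge. In a valence drawing of that ring, C1-N2 and C8-C7 are double bonds.

One set of geometries, optimised at B3LYP-D3(BJ)/def2-SVP, serves both levels; by reaction energy is meant the difference between the separate, relaxed molecules of the two sides; the comparison is of electronic energies in the gas phase. This step's reaction energy is -88.5 kcal/mol at B3LYP-D3(BJ)/def2-SVP and -92.2 kcal/mol at ωB97M-V/def2-TZVP: the reaction energy shifts by -3.7 kcal/mol. Over 231 counted steps of this class, the shift has a median of -3.5 kcal/mol, eight of ten from -4.5 kcal/mol to -2.6 kcal/mol; this step, one of those counted, lies inside that span. For a further step in this class, the reaction energy at ωB97M-V/def2-TZVP is estimated as the one at B3LYP-D3(BJ)/def2-SVP less 3.5 kcal/mol; 1.0 kcal/mol is the margin, as far as that span reaches from the median; such a margin covers the move from one level to the other and says nothing of the error left at the second. On this step: -88.5 kcal/mol less 3.5 kcal/mol gives -92.0 kcal/mol, where ωB97M-V/def2-TZVP gives -92.2 kcal/mol; the two values lie 0.2 kcal/mol apart, inside the margin.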